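The drawn structures show two molecules and one adduct: `c1(nc2nc(NC(=O)c3ccc(cc3)-[c:10]3[n:5][n:8][c:4]([n:2][n:9]3)C)c(-c3c(cccc3Cl)Cl)cc2cn1)C(F)(F)F.[CH:1]1=[CH:3]CC1>>c1c(-c2c(Cl)cccc2Cl)c(NC(=O)c2ccc([C@:10]34[N:5]=[N:8][C@:4]([N:2]=[N:9]3)([C@@H:3]3CC[C@@H:1]34)C)cc2)nc2nc(ncc12)C(F)(F)F`. The substrate carries a six-membered ring of four nitrogen atoms and two carbon atoms, and the cyclobutene is a four-membered ring with one double bond. In the substrate, C4 bears a methyl group and C10 bears an aryl ring. On the other side of the arrow, C10-C1 and C4-C3 are new bonds. C1-C3 drops to a single bond, while N2-N9 and N5-N8 each rise to a double bond. This is a cycloaddition of an alkene to a tetrazine, as far as the bicycle that still holds nitrogen.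

The forecaster was given the structures, the changing bonds, the method and what was asked, but no number. The forecaster reasoned that a low-lying empty orbital with large coefficients on the ring carbons should let the tetrazine react readily. It expected the bent alkene of the cyclobutene to cost little in distortion. The forecaster thought the addition would be strongly exothermic, and it inferred an early transition state. The forecaster argued that an electronic energy in the gas phase would omit any entropy penalty, and that dispersion attraction should lower the barrier further. The two ends of the tetrazine were expected to differ only slightly. The forecaster reasoned that the methyl group on C4 should make that carbon somewhat less electrophilic. It expected the aryl ring on C10 and its amide carbonyl to make C10 the more electrophilic site. The forecaster concluded that C10-C1 should be slightly shorter than C4-C3 in the transition state.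

Two questions remain for the calculation: how high is the barrier, and how long are the two new bonds at the saddle point?

The origin of both geometries and energies is OrbMol v2, which is a neural network potential. The potential approximates ωB97M-V/def2-TZVPD. Energies and geometries both include a correction from a small network trained on similar steps at the potential's target DFT level. Gas-phase electronic energy is meant, counted from the separated molecules. The step as drawn carries a -29.7 kcal/mol reaction energy between the separated, relaxed molecules of the two sides. For the climb itself, the computation returns a barrier of 8.5 kcal/mol. The blind guess of 10.0 kcal/mol for the barrier proved 1.5 kcal/mol too high. The barrier comes from one starting conformer.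

The next matter is the electronic picture of the saddle point. GFN2-xTB yielded both the charges and the Wiberg bond orders. Across the two molecules, the substrate has taken up electron density at the transition state, and the cyclobutene has given up electron density at the transition state. Among the bonds that form, the computation gives a C10-C1 bond order of 0.28 at the saddle point and a C4-C3 bond order of 0.31. The alkene bond of the cyclobutene shows a C1-C3 bond order of 1.52. Around C10, the tetrazine ring has an N9-C10 bond order of 1.24 and a C10-N5 bond order of 1.23. Around C4, it has a C4-N2 bond order of 1.23 and a C4-N8 bond order of 1.22. The two nitrogen-nitrogen bonds show an N2-N9 bond order of 1.54 and an N5-N8 bond order of 1.55.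

The distances come last. The two new bonds appear with C10-C1 at 1.55 Å at the path's product end and C4-C3 measuring 1.54 Å at the end of the path. The computed saddle point shows C10-C1 of length 2.18 Å. The forecast of 2.21 Å for C10-C1 came out 0.03 Å too long. The other new bond is computed with a C4-C3 distance of 2.12 Å in the transition state. On this distance, the forecast of 2.26 Å for C4-C3 turned out 0.14 Å too long. The guess that C10-C1 would be shorter than C4-C3 in the transition state did not hold.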